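On the alkene side of `[N-:2]=[N+:4]=[O:3].CC(=O)O[CH:8]=[C:5](C)C>>CC(=O)O[C@@H:8]1[N:2]=[N:4][O:3][C:5]1(C)C`, an acetoxy group sits on C8 and two methyl groups sit on C5. The step drawn here, read from left to right, is a 1,3-dipolar cycloaddition of nitrous oxide to an alkene. The alkene partner, `CC(=O)O[CH:8]=[C:5](C)C`, is an enol acetate: its ester oxygen links the acetyl part to C8, and C5-C8 is its one carbon-carbon double bond. The other partner, `[N-:2]=[N+:4]=[O:3]`, is a chain of three atoms with N4 in the middle, drawn with a formal plus charge on N4, a formal minus charge on N2 and a double bond on each side of N4. The two ends of that chain, O3 and N2, are the atoms that react. Two new bonds form: O3-C5, to the methyl-bearing carbon, and N2-C8, to the acetoxy-bearing carbon. C5-C8 drops to a single bond, and O3-N4 drops to a single bond as well. N2 and N4 carry no formal charge on the product side. The product, `CC(=O)O[C@@H:8]1[N:2]=[N:4][O:3][C:5]1(C)C`, is one neutral molecule built on a five-membered ring of two carbons, two nitrogens and one oxygen, read round as C8, N2, N4, O3, C5. C8 is the one stereocentre of the product, drawn with a defined configuration, and it comes from an alkene carbon that has none. The two reaction energies told here are taken between the separate, relaxed molecules of the two sides, as the product side's energy less the reactant side's; throughout this class two molecules become one; geometries, harmonic frequencies and energies are all computed at B3LYP-D3(BJ)/def2-SVP in the gas phase; free energies are for ideal gases at 298.15 K, each species at 1 atm. This step's reaction energy: -8.0 kcal/mol in electronic energy, 6.8 kcal/mol in free energy; the correction is +14.8 kcal/mol. By itself the entropy term is +13.0 kcal/mol: of two molecules' translation and rotation only one molecule's is left in the product; the remaining +1.8 kcal/mol of the correction comes from zero-point energy and thermal enthalpy. Over 22,021 computed steps of every class in which two molecules become one (up to 28 non-hydrogen atoms), the middle one of the corrections is +18.1 kcal/mol; four in five stay between +16.1 kcal/mol and +19.7 kcal/mol; a step of an unknown class can go by this: add 18.1 kcal/mol to its electronic reaction energy, give or take 2.0 kcal/mol. That margin comes from the classes counted, most of them cycloadditions, and does not hold for every class: many steps that join two molecules add only about 15 kcal/mol. Within the class, over 152 counted steps, the correction has its median at +14.3 kcal/mol; +13.6 kcal/mol to +15.3 kcal/mol holds four of five; this step's own correction lies inside that range. For a further step of the class: add 14.3 kcal/mol to its electronic reaction energy to obtain the one in free energy; margin 1.0 kcal/mol, that range's farthest reach from its median; what the margin covers is the correction's spread, not the error of a reaction energy. Worked on this step, the rule by the count of molecules gives 10.1 kcal/mol; computed: 6.8 kcal/mol; 3.3 kcal/mol apart, outside the count's margin of 2.0 kcal/mol. By the class's rule the estimate is -8.0 kcal/mol plus 14.3 kcal/mol, or 6.3 kcal/mol: a gap of 0.5 kcal/mol to the computed 6.8 kcal/mol, inside that rule's margin of 1.0 kcal/mol; of the two the class's rule lands nearer.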